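Look at the reaction as drawn: `Fc1ccccc1[C:6]1=[CH:5][C@@H:3]2O[C@H:1]1[CH:9]=[CH:2]2>>Fc1ccccc1-[c:6]1[cH:5][cH:3]o[cH:1]1.[CH:2]#[CH:9]`. What sits on the reacting atoms? On C6 you find an ortho-fluorophenyl group, the one substituent on the whole bicyclic skeleton. C6 carries no hydrogen, and its neighbour C5 carries one. The two bridgehead carbons, C1 and C3, each bear one hydrogen and the bridging oxygen; C1 is bonded to C6, and C3 to C5. C2 and C9 each bear one hydrogen and no substituent.

As drawn, from left to right, this step is a retro-Diels-Alder loss of an alkyne from a 7-oxanorbornadiene to a furan.

How is the reactant, `Fc1ccccc1[C:6]1=[CH:5][C@H:3]2[CH:2]=[CH:9][C@@H:1]1O2`, built? The six carbons C1, C6, C5, C3, C2 and C9 make a six-membered ring, and the oxygen spans it between C1 and C3. You can therefore see three bridges between these two bridgehead carbons: the oxygen alone, the C5-C6 double bond with the aryl group on it, and the C9-C2 double bond with hydrogens only.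

Which bonds have to break? Two of them: C3-C2 and C1-C9. Each is a single bond from a bridgehead carbon into the unsubstituted bridge, and cutting both releases C2 and C9 as one unit. Both carbon-oxygen bonds stay in place, and the aryl group stays on C6.

What becomes of the remaining bonds? C9-C2 rises to a triple bond. C5-C6 drops to a single bond. C3-C5 rises to a double bond, and C6-C1 rises to a double bond. No bond forms between atoms that are apart as drawn: each of these four changes lies between atoms already joined.

What is new on the right? One molecule has become two. In `Fc1ccccc1-[c:6]1[cH:5][cH:3]o[cH:1]1` you have a furan ring of five atoms, with the oxygen between C1 and C3, and C1, C3 and C5 each keep their one hydrogen. The other product, `[CH:2]#[CH:9]`, is the alkyne, with one hydrogen on each of C2 and C9.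

In this class one molecule passes through the saddle point; level, geometries and harmonic frequencies: B3LYP-D3(BJ)/def2-SVP; an ideal gas, 298.15 K, 1 atm; barriers count from the reactant at its lowest located minimum.

The Gibbs free energy of activation is the electronic barrier plus the changes in zero-point energy and thermal enthalpy, plus the entropy term, which is minus the temperature times the change in entropy.

This reaction's barrier: 36.6 kcal/mol in electronic energy, 33.0 kcal/mol in free energy; the correction is -3.6 kcal/mol.

By itself the entropy term is -1.0 kcal/mol: on one molecule's way to the saddle point, translation and nearly all rotation stay as they were.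

196 reactions counted for the class: a median correction of -3.8 kcal/mol, four in five between -4.4 kcal/mol and -3.0 kcal/mol; here it lies inside that range.

What to try on a further reaction of the class: take off 3.8 kcal/mol, allow a margin of 0.8 kcal/mol; at least four cases in five stayed inside that.

For this reaction the median correction gives 32.8 kcal/mol, the computed barrier 33.0 kcal/mol: a gap of 0.2 kcal/mol, inside the margin.

How often such an estimate holds was counted on some computed cases of the class; for further cases it may hold less often.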